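The forecaster had the drawn structures, the bonds that change, the level of theory, the medium and the question; it had no number of the calculation. The step as drawn is `C=C/[CH:2]=[N+:8](\C)[CH2-:9].C[C:7]#[C:4]CO>>C=C[C@H:2]1[N:8](C)[CH2:9][C:4](CO)=[C:7]1C`. As drawn, from left to right, this step is a 1,3-dipolar cycloaddition of an azomethine ylide to an alkyne. Partner A is `C=C/[CH:2]=[N+:8](/[CH2-:9])C`, which bears C2, N8 and C9, and partner B is `C[C:7]#[C:4]CO`, which bears C4 and C7.

In partner A, C2 carries the vinyl group and is double-bonded to N8, which carries a methyl group and a formal positive charge. N8 is also bonded to C9, a methylene end with a formal negative charge. In partner B, C7 carries a methyl group, C4 carries a hydroxymethyl group, and the two atoms are joined by the triple bond. Two bonds form, C2-C7 and C9-C4. A ring of five atoms closes in the product, made up of C2, N8, C9, C4 and C7. C2-N8 drops to a single bond. C7-C4 ends as the double bond of that ring.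

The forecaster judged the alkyne to be unactivated, since it saw only a methyl group and a hydroxymethyl group on the triple bond. The forecaster reasoned that the high-lying filled orbital of the ylide would drive the reaction by meeting the empty orbital of the triple bond. The vinyl group on C2 should delocalize the charge of the ylide and slightly raise the barrier. From these points the forecaster inferred a definite height for the barrier above the separated molecules. For the two ends of the ylide, the forecaster argued that C9 should carry more of the negative charge. It reasoned that the vinyl group would leave C2 more delocalized. The forecaster concluded that C2-C7 should be the longer of the two forming bonds. C9-C4 was thought to be the shorter one. The forecaster expected both forming bonds to be still long at the transition state. It concluded that the transition state would be early.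

The calculation locates a saddle point with a single imaginary frequency of 265i cm-1, and the path has a single stage. Unless something else is named, barriers are counted from the separated molecules and given in electronic energy, in the gas phase, at PBE0-D3(BJ)/def2-TZVP//B3LYP-D3(BJ)/def2-SVP. Next comes a 4.9 kcal/mol barrier at PBE0-D3(BJ)/def2-TZVP//B3LYP-D3(BJ)/def2-SVP in the gas phase, in electronic energy, above the complex of the two partners. The same saddle point also carries a -0.6 kcal/mol barrier at PBE0-D3(BJ)/def2-TZVP//B3LYP-D3(BJ)/def2-SVP in the gas phase, in electronic energy, above the separated molecules. The blind forecast of 13.0 kcal/mol for the barrier in electronic energy above the separated molecules at PBE0-D3(BJ)/def2-TZVP//B3LYP-D3(BJ)/def2-SVP in the gas phase came out 13.6 kcal/mol too high. Counted from the separated molecules this barrier is negative: the two first bind to a complex 5.5 kcal/mol below them, and the saddle point still lies below where they started. For the whole step the calculation arrives at a reaction energy of -81.1 kcal/mol at PBE0-D3(BJ)/def2-TZVP//B3LYP-D3(BJ)/def2-SVP in the gas phase, in electronic energy, between the separate, relaxed molecules of the two sides.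

The partners at the saddle point can then be looked at one by one. The electronic distortion energy of partner B at B3LYP-D3(BJ)/def2-SVP in the gas phase, 7.8 kcal/mol, is larger than that of partner A, 5.5 kcal/mol. Their contact brings an electronic interaction energy of -15.0 kcal/mol between the two distorted partners at the transition state at B3LYP-D3(BJ)/def2-SVP in the gas phase.

The geometry comes next. One forming bond in the optimised structure shows a C2-C7 distance of 2.58 Å at the transition state. The forecast of 2.38 Å for C2-C7 came out 0.20 Å too short. The second forming bond shows a C9-C4 distance of 2.35 Å. The forecast of 2.24 Å for C9-C4 came out 0.11 Å too short, which counts as a hit. The path ends with a C2-C7 distance of 1.52 Å at the product end of the path and a C9-C4 distance of 1.51 Å. In the motion across the saddle point, C2-C7 makes up 34% of the stretching of the two forming bonds in the imaginary mode, and C9-C4 makes up 66% of the stretching of the two forming bonds in the imaginary mode.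

Charges are IAO charges and bond orders are Wiberg bond orders in the IAO basis, at B3LYP-D3(BJ)/def2-SVP. How far have the bonds come at the saddle point? The bonds present in the reactants stand at a C2-N8 bond order of 1.28 at the transition state, a C7-C4 bond order of 2.53 and an N8-C9 bond order of 1.32. The new bonds stand at a C2-C7 bond order of 0.17 and a C9-C4 bond order of 0.24. In terms of progress, C2-C7 has made 17% of its change in bond order, and C9-C4 has made 24% of its change in bond order. The two forming bonds have made 20% of their change in bond order on average. The blind forecast that the transition state would be early holds: this is an early transition state.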